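In `C=[CH:7][CH:4](/[C:3](C)=[CH:5]\[NH2:2])[NH2:10]>>[H]/[N:2]=[CH:5]/[C:3](C)=[CH:4]\[NH2:10].C=[CH2:7]`, C4 is a saturated carbon that bears one hydrogen, the amino group of N10 and a vinyl group attached through C7; next to it, C3 bears a methyl group and a double bond to C5, and C5 bears one hydrogen and the amino group of N2, of whose two hydrogens H2 is the one that moves. This step is classed by the bonds that change in it: a carbon-hydrogen bond forms, a carbon-carbon bond breaks, a hydrogen-nitrogen bond breaks, a carbon-carbon single bond becomes a double bond, a carbon-nitrogen single bond becomes a double bond and a carbon-carbon double bond becomes a single bond; the other members are steps that start from one molecule, taken from a public data set and computed anew, that share this pattern. In the steps of one class the same bonds change and the same ones share an atom; the members have at most 9 non-hydrogen atoms. The reactant is an open chain with two primary amino groups and two carbon-carbon double bonds. N2-H2 breaks, and C7-H2 forms at the vinyl carbon that is bonded to C4. C4-C7 breaks in the same step, and the two-carbon fragment leaves as ethene, with the former H2 on C7. Along the chain between N2 and C4, C5-N2 rises to a double bond, C5-C3 drops to a single bond and C3-C4 rises to a double bond. The second product is an open-chain imine: N2 now bears one hydrogen, and C4, now an alkene carbon, bears one hydrogen and the amino group of N10. At the saddle point six of the seven named atoms form a ring, and the seventh lies outside it. Both barriers are electronic energies in the gas phase, counted from the minimum at the reactant end of the path, on geometries from B3LYP-D3(BJ)/def2-SVP. At M06-2X/def2-TZVP this step's barrier is 57.9 kcal/mol, at ωB97M-V/def2-TZVP 58.4 kcal/mol: a move by +0.5 kcal/mol. Its class, 30 steps computed alike, has a median of +0.4 kcal/mol for that change, with eight of ten from -0.7 kcal/mol to +1.2 kcal/mol: this step lies inside that span. In the median the class hardly moves, by +0.4 kcal/mol: what matters is the allowance; for a next step of this class computed alike, add the class's median to its barrier at M06-2X/def2-TZVP and allow 1.1 kcal/mol either way for the barrier at ωB97M-V/def2-TZVP: eight of ten or more of the counted steps lay inside. Taken as it is, this step's barrier at M06-2X/def2-TZVP misses the one at ωB97M-V/def2-TZVP by 0.5 kcal/mol; with the median added it reads 58.3 kcal/mol and misses by 0.1 kcal/mol: within the allowance. The 30 steps counted include this step.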